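Question: for the step `NC(=O)[C:2](=[CH:4]/[CH:3]=[CH2:10])/[CH:11]=[CH:1]\[CH3:5]>>NC(=O)[C:2](/[CH:4]=[CH:3]\[CH3:10])=[CH:11]/[CH:1]=[CH2:5]`, how high is the barrier, how long are the two bonds to the migrating hydrogen at the transition state, and where does that transition state stand along the path?

The forecaster could see the structures, the bonds that change, the level and the medium, and it could see no number of the calculation. Anyone can read the same drawing. In the reactant, C2 carries the carboxamide group and is double-bonded to C4. C4 is joined to C3, and C3 is double-bonded to the methylene end C10. The other neighbour of C2 is C11, which is double-bonded to C1, and C1 holds the methyl carbon C5 with H5 on it. The chain C5, C1, C11, C2, C4, C3, C10 therefore counts seven carbons. H5-C5 breaks and H5-C10 forms. C5-C1, C11-C2 and C4-C3 each rise to a double bond, while C1-C11, C2-C4 and C3-C10 each drop to a single bond. Read without labels, the two sides are the same molecule, and the two arms on C2 exchange roles.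

The step drawn here, read from left to right, is a [1,7]-sigmatropic hydrogen shift.

The forecaster reasoned that a step with the same molecule on both sides would have its transition state exactly midway. It expected the hydrogen to stand equidistant from C5 and C10. The forecaster assumed that partial carbon-hydrogen bonds in hydrogen shifts would be stretched to one typical length, and it guessed the same value for both bonds. The forecaster reasoned that the long chain would reach the needed geometry with ease, and that the transition state would keep good delocalisation. It judged that this shift would be among the easier thermal ones, and it guessed a figure for the barrier from that.

Now the calculation, starting with the geometry. For the bond being broken, the optimised path has an H5-C5 distance of 1.11 Å at the reactant end of the path and an H5-C5 distance of 1.38 Å at the transition state. The forecast of 1.40 Å for H5-C5 came out 0.02 Å too long, which counts as a hit. For the bond being made, the optimised path has an H5-C10 distance of 1.11 Å at the product end of the path and an H5-C10 distance of 1.36 Å at the transition state. The forecast of 1.40 Å for H5-C10 came out 0.04 Å too long, which counts as a hit.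

Next comes the electronic picture, for which by bond order is meant the Wiberg bond order in the IAO basis, by charge the IAO charge, at B3LYP-D3(BJ)/def2-SVP. The two bonds to the hydrogen stand with H5-C5 with a bond order of 0.45 at the transition state and H5-C10 with a bond order of 0.46. Along the chain, one set of three bonds shows C5-C1 with a bond order of 1.36, C11-C2 with a bond order of 1.37 and C4-C3 with a bond order of 1.46. The other set of three shows C1-C11 with a bond order of 1.47, C2-C4 with a bond order of 1.38 and C3-C10 with a bond order of 1.36. The migrating hydrogen carries 0.14 e on H5 at the reactant end of the path and 0.16 e on H5 at the transition state. The carbon it leaves carries -0.39 e on C5 at the reactant end of the path and -0.33 e on C5 at the transition state. The carbon it reaches carries -0.27 e on C10 at the reactant end of the path and -0.33 e on C10 at the transition state.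

How far have the two bonds come? H5-C5 has made 52% of its change in bond order, and H5-C10 has made 49% of its change in bond order. On average the two forming and breaking bonds stand at 50% of their change in bond order, with a synchronicity of 0.97 at the transition state. On the position of the saddle point, the blind forecast that the transition state would be central holds: the saddle point is central. At the transition state, H5-C5 and H5-C10 are about equally far along. The path has a single stage.

For the energetics, the level is ωB97M-V/def2-TZVP//B3LYP-D3(BJ)/def2-SVP in the gas phase and the energies are given in electronic energy, unless something else is named; a barrier is counted from the reactant at its lowest located minimum. The two sides are separated by a reaction energy in electronic energy between the separate, relaxed molecules of the two sides at ωB97M-V/def2-TZVP//B3LYP-D3(BJ)/def2-SVP in the gas phase that comes to 0.0 kcal/mol. Two continuum media come next. Going from the gas phase to the SMD (solvation model based on density) continuum model of acetonitrile at B3LYP-D3(BJ)/def2-SVP, in electronic energy, moves the barrier, counted from the reactant at its lowest located minimum, by 0.8 kcal/mol, which counts as about the same. Going from the gas phase to the SMD (solvation model based on density) continuum model of toluene at B3LYP-D3(BJ)/def2-SVP, in electronic energy, moves the barrier, counted from the reactant at its lowest located minimum, by 0.4 kcal/mol, which counts as about the same. The last question is the height of the barrier across the functionals. With the saddle point and the minima on both sides kept as optimised at B3LYP-D3(BJ)/def2-SVP, the barrier in electronic energy above the reactant at its lowest located minimum in the gas phase comes to 22.6 kcal/mol at B3LYP-D3(BJ)/def2-SVP, 25.5 kcal/mol at B3LYP/6-31G(d), 24.8 kcal/mol at B3LYP-D3(BJ)/def2-TZVP, 22.9 kcal/mol at PBE0-D3(BJ)/def2-TZVP and 30.1 kcal/mol at ωB97M-V/def2-TZVP. The blind forecast of 25.0 kcal/mol for the barrier in electronic energy above the reactant at its lowest located minimum at ωB97M-V/def2-TZVP//B3LYP-D3(BJ)/def2-SVP in the gas phase came out 5.1 kcal/mol too low.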